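`C/[N:5]=[C:8](\c1ccc(Cl)cc1)[O:9][c:7]1ccccc1`

A: In the reactant, N5 carries a methyl group and a double bond to C8. C8 also bears a para-chlorophenyl ring and O9, and O9 carries a phenyl ring through C7. The step as drawn runs `C/[N:5]=[C:8](\c1ccc(Cl)cc1)[O:9][c:7]1ccccc1>>C[N:5]([C:8](c1ccc(Cl)cc1)=[O:9])[c:7]1ccccc1`.

B: Which bonds change?

A: C7-N5 forms and C7-O9 breaks. C8-N5 drops to a single bond, and O9-C8 rises to a double bond. As drawn, from left to right, this step is a Chapman rearrangement.

B: What would one forecast for the climb from the structures alone?

A: The forecaster pictured N5 attacking C7, with C7 bound to both N5 and O9 at once. It reasoned that this arrangement would be tight and would partly disrupt the ring. The forecaster thought that the attacked ring would have nothing to stabilize negative charge. The methyl group and the para-chlorophenyl ring were thought to give slight assistance at most.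

B: And the product side?

A: The forecaster argued that a carbonyl double bond would outweigh a carbon-nitrogen double bond. It reasoned that the product would gain amide conjugation, and that a twist in the amide would trim the gain. The forecaster expected a clearly downhill step.

B: Then to the calculation. What energy do we quote?

A: Unless something else is named, an energy here is an electronic energy at ωB97M-V/def2-TZVP on geometries from B3LYP-D3(BJ)/def2-SVP in the gas phase, and a barrier is counted from the reactant at its lowest located minimum. The calculation gives a barrier of 40.6 kcal/mol in electronic energy above the reactant at its lowest located minimum at ωB97M-V/def2-TZVP//B3LYP-D3(BJ)/def2-SVP in the gas phase. The blind forecast of 42.0 kcal/mol for the barrier in electronic energy above the reactant at its lowest located minimum at ωB97M-V/def2-TZVP//B3LYP-D3(BJ)/def2-SVP in the gas phase was 1.4 kcal/mol too high, which counts as a hit.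

B: And beyond the bare electronic energy?

A: Next comes a barrier of 39.0 kcal/mol in electronic energy with zero-point energy above the reactant at its lowest located minimum at ωB97M-V/def2-TZVP//B3LYP-D3(BJ)/def2-SVP in the gas phase.

B: What is the enthalpy of activation?

A: It is the heat taken up in going from the reactant to the saddle point at constant pressure. This step has a barrier of 38.9 kcal/mol in enthalpy above the reactant at its lowest located minimum at ωB97M-V/def2-TZVP//B3LYP-D3(BJ)/def2-SVP in the gas phase. Free energy follows, with a barrier of 39.7 kcal/mol in free energy (harmonic, 1 atm) above the reactant at its lowest located minimum at ωB97M-V/def2-TZVP//B3LYP-D3(BJ)/def2-SVP in the gas phase. Going from electronic energy to free energy (harmonic, 1 atm) at B3LYP-D3(BJ)/def2-SVP in the gas phase moves the barrier, counted from the reactant at its lowest located minimum, by 0.9 kcal/mol, which counts as about the same. A different treatment of the low modes gives a barrier of 39.3 kcal/mol in free energy (low modes after Grimme, 1 atm) above the reactant at its lowest located minimum at ωB97M-V/def2-TZVP//B3LYP-D3(BJ)/def2-SVP in the gas phase. The other standard state gives a barrier of 39.7 kcal/mol in free energy (harmonic, 1 M) above the reactant at its lowest located minimum at ωB97M-V/def2-TZVP//B3LYP-D3(BJ)/def2-SVP in the gas phase and a barrier of 39.3 kcal/mol in free energy (low modes after Grimme, 1 M) above the reactant at its lowest located minimum at ωB97M-V/def2-TZVP//B3LYP-D3(BJ)/def2-SVP in the gas phase.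

B: From where else can the climb be counted?

A: The minimum at the reactant end of the path is a starting point of its own. From there the step has a barrier of 40.6 kcal/mol in electronic energy above the minimum at the reactant end of the path at ωB97M-V/def2-TZVP//B3LYP-D3(BJ)/def2-SVP in the gas phase.

B: Where does the step lead?

A: The path has a reaction energy of -17.6 kcal/mol in electronic energy between the minima at the two ends of the path at B3LYP-D3(BJ)/def2-SVP in the gas phase. It also has a reaction energy of -16.6 kcal/mol in electronic energy between the minima at the two ends of the path at ωB97M-V/def2-TZVP//B3LYP-D3(BJ)/def2-SVP in the gas phase. The two sides have a reaction energy of -20.4 kcal/mol in electronic energy between the separate, relaxed molecules of the two sides at ωB97M-V/def2-TZVP//B3LYP-D3(BJ)/def2-SVP in the gas phase. The blind forecast of -18.0 kcal/mol for the reaction energy in electronic energy between the separate, relaxed molecules of the two sides at ωB97M-V/def2-TZVP//B3LYP-D3(BJ)/def2-SVP in the gas phase was 2.4 kcal/mol too high.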